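`Clc1cccc(/[CH:6]=[CH:3]/[CH:2]=[CH:11]\[CH:10]=[CH:5]/[CH:9]=[CH2:7])c1`

The chain in the drawing has two unlike ends. C6 carries a phenyl ring with a chlorine at its meta position, while C7 is a bare methylene end. Next to these termini stand C3 and C9, each holding one hydrogen and its chain neighbours. The remaining chain atoms, C2, C11, C10 and C5, also bear one hydrogen each, and the only substituent on the whole chain is the aryl group on C6. Double and single bonds alternate along the chain, four double bonds in all.

The step as drawn is `Clc1cccc(/[CH:6]=[CH:3]/[CH:2]=[CH:11]\[CH:10]=[CH:5]/[CH:9]=[CH2:7])c1>>Clc1cccc([C@@H:6]2[CH2:7]\[CH:9]=[CH:5]/[CH:10]=[CH:11]\[CH:2]=[CH:3]/2)c1`.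

C7-C6 is the new bond, and it closes a ring of eight carbon atoms. In the drawn product, C9-C5, C10-C11 and C2-C3 rise to double bonds, while C7-C9, C5-C10, C11-C2 and C3-C6 drop to single bonds.

The step drawn here, read from left to right, is an 8 pi electrocyclic ring closure of an octatetraene. The barrier is counted from the lowest conformer of the tetraene; the reactant end of the computed path is a coiled form of the chain that lies above that conformer, so a height counted from that end is smaller and is not the barrier of the reaction.

The saddle point and the minima on both sides were optimised at B3LYP-D3(BJ)/def2-SVP, and every other level here is a single point on those structures. How far does the barrier shift from one level to the next? How high is it at each level? And where does the product lie relative to the reactant?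

One convention comes in here: unless something else is named, barriers are counted from the reactant at its lowest located minimum and given in electronic energy, in the gas phase, at B3LYP-D3(BJ)/def2-SVP.

Take the shifts now, beginning with the levels that change the basis set. For the first of these, with B3LYP-D3(BJ)/def2-SVP as the reference, B3LYP-D3(BJ)/6-31G(d)//B3LYP-D3(BJ)/def2-SVP moves the barrier, counted from the reactant at its lowest located minimum, by no more than 0.6 kcal/mol, in electronic energy in the gas phase: the two values count as about the same. For the second basis set, with B3LYP-D3(BJ)/def2-SVP as the reference, B3LYP-D3(BJ)/def2-TZVP//B3LYP-D3(BJ)/def2-SVP gives a barrier, counted from the reactant at its lowest located minimum, that is 1.2 kcal/mol higher, in electronic energy in the gas phase.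

What of the two levels whose names begin differently, M06-2X/6-31G(d) and ωB97X-D/6-311+G(d,p)? For the first of these, with B3LYP-D3(BJ)/def2-SVP as the reference, M06-2X/6-31G(d)//B3LYP-D3(BJ)/def2-SVP gives a barrier, counted from the reactant at its lowest located minimum, that is 1.4 kcal/mol higher, in electronic energy in the gas phase. For the second, with B3LYP-D3(BJ)/def2-SVP as the reference, ωB97X-D/6-311+G(d,p)//B3LYP-D3(BJ)/def2-SVP gives a barrier, counted from the reactant at its lowest located minimum, that is 1.8 kcal/mol higher, in electronic energy in the gas phase.

With the shifts settled, how high is the barrier itself? Starting from the geometry's own level, the barrier in electronic energy above the reactant at its lowest located minimum in the gas phase, always with the saddle point and the minima on both sides as optimised at B3LYP-D3(BJ)/def2-SVP, comes to 12.7 kcal/mol at B3LYP-D3(BJ)/def2-SVP, 12.1 kcal/mol at B3LYP-D3(BJ)/6-31G(d), 13.9 kcal/mol at B3LYP-D3(BJ)/def2-TZVP, 14.1 kcal/mol at M06-2X/6-31G(d) and 14.5 kcal/mol at ωB97X-D/6-311+G(d,p).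

Now the product end of the step, where the eight-membered ring stands. The closure comes out with a reaction energy of -5.5 kcal/mol at B3LYP-D3(BJ)/def2-SVP in the gas phase, in electronic energy, between the reactant and the product, each at its lowest located minimum. The two single points that change the basis set give a reaction energy of -5.7 kcal/mol at B3LYP-D3(BJ)/6-31G(d)//B3LYP-D3(BJ)/def2-SVP in the gas phase, in electronic energy, between the reactant and the product, each at its lowest located minimum and a reaction energy of -2.3 kcal/mol at B3LYP-D3(BJ)/def2-TZVP//B3LYP-D3(BJ)/def2-SVP in the gas phase, in electronic energy, between the reactant and the product, each at its lowest located minimum. The remaining two levels give a reaction energy of -11.2 kcal/mol at M06-2X/6-31G(d)//B3LYP-D3(BJ)/def2-SVP in the gas phase, in electronic energy, between the reactant and the product, each at its lowest located minimum and a reaction energy of -11.6 kcal/mol at ωB97X-D/6-311+G(d,p)//B3LYP-D3(BJ)/def2-SVP in the gas phase, in electronic energy, between the reactant and the product, each at its lowest located minimum.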